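What could the forecaster see? Two drawn structures, the list of bonds that change, the method and the medium. What not? Any number from the calculation. I keep that in mind and read the structures myself.

The reactant is `C[C:4](=[C:3](N)N)[C@H:9](C)[OH:6]`. O6 is a hydroxyl oxygen on C9. C9 is bonded to C4, and C4 is double-bonded to C3, which carries two amino groups. The product is `C/[C:4]([C:3](N)(N)[OH:6])=[CH:9]\C`. There O6 sits on C3, and the double bond lies between C4 and C9. I list the changes. C3-O6 forms. C9-O6 breaks. C3-C4 drops to a single bond. C9-C4 rises to a double bond. The reacting atoms C3, C4, C9 and O6 make a ring of four.

Now the forecast. The forecaster pictured an oxygen bridging C3 and C9 over C4, and it expected both carbon-oxygen distances to be long and partial. The forecaster judged that a shift of this kind would ordinarily cost a great deal. The forecaster reasoned that the two amino groups on C3 would take up the positive charge growing on the carbon frame as C9-O6 stretches. It thought the transition state would then look like an ion pair, so the barrier should be reduced. The forecaster argued that the barrier would nonetheless stay high, because a hydroxide-like oxygen should leave poorly in the gas phase. To the forecaster the bridged shift seemed nearly symmetric, so the transition state should be central. It expected C3-O6 to be the longer of the two distances there.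

I turn to the saddle point, geometry before energy. The calculation gives 2.49 Å for C3-O6 and 2.35 Å for C9-O6 at the transition state. For the bonding I need a definition: by bond order is meant the Wiberg bond order in the IAO basis, by charge the IAO charge, at B3LYP-D3(BJ)/def2-SVP on the data set's geometries. On the two carbon-oxygen bonds: C3-O6 has made 16% of its change in bond order at the transition state, and C9-O6 has made 73% of its change in bond order. On their mean: the two forming and breaking bonds have made 45% of their change in bond order on average. The carbon frame shows C3-C4 with a bond order of 1.20 and C9-C4 with a bond order of 1.56. For the charges the calculation gives a charge of -0.92 e on O6 and a charge of 0.35 e on C3.

Now I need energies, and a convention for them: barriers are counted from the reactant as the data set optimised it on its own; unless something else is named they are given in electronic energy, in the gas phase, at B3LYP-D3/TZVP. The saddle point and the energies, at B3LYP-D3/TZVP, come from the RGD1 data set, which assigned the saddle point to this reaction with a trained classifier and reports no path followed from it at a DFT level; ours, on the data set's geometries, are the bond orders and charges, at B3LYP-D3(BJ)/def2-SVP. For the forward direction the calculation gives a barrier of 42.0 kcal/mol in electronic energy at B3LYP-D3/TZVP in the gas phase (above the reactant as the data set optimised it on its own). Between the two sides it gives a -3.6 kcal/mol reaction energy in electronic energy at B3LYP-D3/TZVP in the gas phase (between the molecules of the two sides, each as the data set optimised it on its own). For the way back it gives a reverse barrier in electronic energy at B3LYP-D3/TZVP in the gas phase (above the product as the data set optimised it on its own) that comes to 45.5 kcal/mol.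

Verdicts, item by item. On the position of the transition state: the blind forecast that the transition state would be central holds: this is a central transition state. On the forming bond: the blind forecast of 2.10 Å for C3-O6 at the transition state is 0.39 Å shorter than the calculated value. On the breaking bond: the forecast of 2.00 Å for C9-O6 is 0.35 Å shorter than the calculated value. On the barrier: the blind forecast of 34.0 kcal/mol for the barrier in electronic energy at B3LYP-D3/TZVP in the gas phase (above the reactant as the data set optimised it on its own) lies 8.0 kcal/mol under the calculated value.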